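In the reactant `O=[c:5]1[o:3][n:1][c:4](-[c:2]2ccc(C3CC3)nc2)[o:8]1`, a five-membered ring carries a pyridine ring on one of its carbons. C5 bears the carbonyl oxygen between O3 and O8, O3 is joined to N1, and C4 holds the pyridine carbon C2 beside N1 and O8. A cyclopropyl group stands on the pyridine carbon next to the ring nitrogen. The step as drawn is `O=[c:5]1[o:3][n:1][c:4](-[c:2]2ccc(C3CC3)nc2)[o:8]1>>O=[C:5]=[O:3].c1c[c:2]([N:1]=[C:4]=[O:8])cnc1C1CC1`. As drawn, from left to right, this step is a loss of carbon dioxide from a dioxazolone to an isocyanate (the Lossen type). In the drawing, C2-N1 forms while C2-C4, N1-O3 and C5-O8 break.

From the structures one would expect C2 to move from C4 onto N1 as carbon dioxide departs. The forecaster argued that the nitrogen lone pair and the departing carbon dioxide should assist the bond reorganisation. It reasoned that the cost should stay below that of a simple bond homolysis. The forecaster thought that a weak nitrogen-oxygen single bond would give way to strong double bonds in two cumulenes. It concluded that the products should lie below the reactant on that account.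

Barriers are counted from the reactant at its lowest located minimum; unless something else is named they are given in electronic energy, in the gas phase, at ωB97M-V/def2-TZVP//B3LYP-D3(BJ)/def2-SVP. The saddle point stands at a barrier in electronic energy above the reactant at its lowest located minimum at ωB97M-V/def2-TZVP//B3LYP-D3(BJ)/def2-SVP in the gas phase that comes to 44.5 kcal/mol. The blind forecast of 33.0 kcal/mol for the barrier in electronic energy above the reactant at its lowest located minimum at ωB97M-V/def2-TZVP//B3LYP-D3(BJ)/def2-SVP in the gas phase came out 11.5 kcal/mol too low.

The kinds of energy now follow one another, starting from this bare value. The first correction brings a barrier in electronic energy with zero-point energy above the reactant at its lowest located minimum at ωB97M-V/def2-TZVP//B3LYP-D3(BJ)/def2-SVP in the gas phase that comes to 41.4 kcal/mol. Next stands a barrier in enthalpy above the reactant at its lowest located minimum at ωB97M-V/def2-TZVP//B3LYP-D3(BJ)/def2-SVP in the gas phase that comes to 42.1 kcal/mol. The harmonic treatment then yields a barrier in free energy (harmonic, 1 atm) above the reactant at its lowest located minimum at ωB97M-V/def2-TZVP//B3LYP-D3(BJ)/def2-SVP in the gas phase that comes to 40.1 kcal/mol. The treatment of low modes gives a barrier in free energy (low modes after Grimme, 1 atm) above the reactant at its lowest located minimum at ωB97M-V/def2-TZVP//B3LYP-D3(BJ)/def2-SVP in the gas phase that comes to 40.5 kcal/mol. The standard state of a free energy for a dissolved species is the reference concentration at which every solute is taken to stand. With that reference, the harmonic treatment yields a barrier in free energy (harmonic, 1 M) above the reactant at its lowest located minimum at ωB97M-V/def2-TZVP//B3LYP-D3(BJ)/def2-SVP in the gas phase that comes to 40.1 kcal/mol. The treatment of low modes then gives a barrier in free energy (low modes after Grimme, 1 M) above the reactant at its lowest located minimum at ωB97M-V/def2-TZVP//B3LYP-D3(BJ)/def2-SVP in the gas phase that comes to 40.5 kcal/mol.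

Other levels applied to the same structures come next. The barrier in electronic energy above the reactant at its lowest located minimum in the gas phase, always with the saddle point and the minima on both sides as optimised at B3LYP-D3(BJ)/def2-SVP, comes to 41.7 kcal/mol at B3LYP-D3(BJ)/def2-SVP, 40.5 kcal/mol at B3LYP-D3(BJ)/6-31G(d), 48.9 kcal/mol at ωB97X-D/def2-SVP and 44.5 kcal/mol at ωB97M-V/def2-TZVP. Two shifts against the geometry's own level complete the comparison. Going from B3LYP-D3(BJ)/def2-SVP to B3LYP-D3(BJ)/6-31G(d)//B3LYP-D3(BJ)/def2-SVP, in electronic energy in the gas phase, lowers the barrier, counted from the reactant at its lowest located minimum, by 1.2 kcal/mol. Going from B3LYP-D3(BJ)/def2-SVP to ωB97X-D/def2-SVP//B3LYP-D3(BJ)/def2-SVP, in electronic energy in the gas phase, raises the barrier, counted from the reactant at its lowest located minimum, by 7.2 kcal/mol.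

The path closes with a -40.3 kcal/mol reaction energy in electronic energy between the minima at the two ends of the path at ωB97M-V/def2-TZVP//B3LYP-D3(BJ)/def2-SVP in the gas phase. The same minima also show a -45.6 kcal/mol reaction energy in electronic energy between the minima at the two ends of the path at B3LYP-D3(BJ)/def2-SVP in the gas phase. The separated molecules show a -37.4 kcal/mol reaction energy in electronic energy between the separate, relaxed molecules of the two sides at ωB97M-V/def2-TZVP//B3LYP-D3(BJ)/def2-SVP in the gas phase. The blind forecast of -58.0 kcal/mol for the reaction energy in electronic energy between the separate, relaxed molecules of the two sides at ωB97M-V/def2-TZVP//B3LYP-D3(BJ)/def2-SVP in the gas phase came out 20.6 kcal/mol too low.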